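What stands on the atoms that will react? In the ketene `O=[C:5]=[CH:4]Br`, C4 carries one hydrogen and a bromine and is doubly bonded to C5, which is doubly bonded to an oxygen in turn. In the aldehyde `Fc1cc(F)cc([CH:7]=[O:8])c1`, C7 carries one hydrogen and a benzene ring with fluorine at both meta positions, and it is doubly bonded to O8. The bromine and the difluorophenyl group thus sit directly on two of the reacting carbons.

Which bonds must change? Two bonds form, C4-C7 and C5-O8. C4-C5 drops to a single bond, and C7-O8 drops to a single bond. The product is a lactone with a four-membered ring. The bromine stays on C4, and the difluorophenyl group stays on C7.

Where, then, is the fork? The bonds are the same on both paths, and each path goes by the name of its product: the trans lactone `O=[C:5]1[O:8][C@@H:7](c2cc(F)cc(F)c2)[C@@H:4]1Br` and the cis lactone `O=[C:5]1[O:8][C@H:7](c2cc(F)cc(F)c2)[C@@H:4]1Br`. C4 and C7 both become stereocentres, and the two products differ in how the bromine and the difluorophenyl group are placed relative to each other.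

What could be said from the structures alone? The forecaster pictured the ketene and the aldehyde meeting at right angles. That approach should bring the bromine and the difluorophenyl group onto the same side of the new lactone. The forecaster reasoned that the trans arrangement would press the difluorophenyl group against the forming carbon-carbon bond. It reasoned that this arrangement would also give up a weak attraction between the bromine and the aromatic ring. The forecaster assumed that the carbon-carbon bond would still be long at the transition state. It thought that the repulsion between the two groups would not yet be felt there. The forecaster expected that the cis lactone path would have the lower barrier. The forecaster guessed a figure for the gap as well.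

How high do the two barriers come out? What follows is electronic energy at ωB97M-V/def2-TZVP on geometries from B3LYP-D3(BJ)/def2-SVP in the gas phase wherever nothing else is named, with each barrier counted from the separated molecules. The blind forecast that the cis lactone path would have the lower barrier does not hold: the barrier in electronic energy above the separated molecules at ωB97M-V/def2-TZVP//B3LYP-D3(BJ)/def2-SVP in the gas phase on the trans lactone path, 18.4 kcal/mol, is lower than that on the cis lactone path, 20.6 kcal/mol. On the size of the gap, the blind forecast of 1.5 kcal/mol for the gap by which the cis lactone path would lie below the other, both barriers taken in electronic energy above the separated molecules at ωB97M-V/def2-TZVP//B3LYP-D3(BJ)/def2-SVP in the gas phase, came out 3.7 kcal/mol too large.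

What does that leave for the pair of paths? In the calculation, the trans lactone path is favoured over the cis lactone path, of the paths computed. The barrier in electronic energy above the separated molecules at ωB97M-V/def2-TZVP//B3LYP-D3(BJ)/def2-SVP in the gas phase of the trans lactone path lies 2.2 kcal/mol below that of the cis lactone path.

What do the two transition states look like? Charges are IAO charges and bond orders are Wiberg bond orders in the IAO basis, at B3LYP-D3(BJ)/def2-SVP. The transition state is early in both paths. The calculation arrives at lengths of 2.55 Å for C4-C7 and 1.63 Å for C5-O8 at the transition state of the trans lactone path. At the transition state of the trans lactone path, C4-C7 is less advanced than C5-O8. The optimised structure of the second path has lengths of 2.43 Å for C4-C7 and 1.72 Å for C5-O8 at the transition state of the cis lactone path. At the transition state of the cis lactone path, C5-O8 is further along than C4-C7.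

Does the C4-C7 distance at the transition state go along with the barrier here?

In this pair the lower barrier in electronic energy above the separated molecules at ωB97M-V/def2-TZVP//B3LYP-D3(BJ)/def2-SVP in the gas phase goes with the longer C4-C7 distance at the transition state.

The next bond is C5-O8. C5-O8 at the transition state of the cis lactone path, 1.72 Å, is longer than that bond at the transition state of the trans lactone path, 1.63 Å.

Now the charges, atom by atom, beginning at the aldehyde oxygen. The charge on O8 at the transition state of the cis lactone path, -0.38 e, is more negative than that at the transition state of the trans lactone path, -0.31 e. At the central carbon of the ketene, the charge on C5 at the transition state of the cis lactone path, 0.45 e, and that at the transition state of the trans lactone path, 0.44 e, are about the same. The aldehyde carbon comes next, and there the charge on C7 at the transition state of the cis lactone path, 0.22 e, is more positive than that at the transition state of the trans lactone path, 0.19 e. At the carbon that carries the bromine, the charge on C4 at the transition state of the cis lactone path, -0.37 e, is more positive than that at the transition state of the trans lactone path, -0.40 e.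

Then the products. The reaction energy in electronic energy between the separate, relaxed molecules of the two sides at ωB97M-V/def2-TZVP//B3LYP-D3(BJ)/def2-SVP in the gas phase on the cis lactone path, -33.4 kcal/mol, and that on the trans lactone path, -33.8 kcal/mol, are about the same.

One pair of barriers remains. The barrier in electronic energy above the separated molecules at B3LYP-D3(BJ)/def2-SVP in the gas phase on the cis lactone path, 14.7 kcal/mol, is higher than that on the trans lactone path, 11.6 kcal/mol.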